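Student: For the step `CCC(=O)[N-:8][N+:2](C)=[CH2:3].C[C:7]#[C:1]CO>>CCC(=O)[N:8]1[N:2](C)[CH2:3][C:7](C)=[C:1]1CO`, which bonds change, and how far apart do its barriers lie between two kinds of calculation?

Tutor: Two bonds have to be made, C3-C7 and N8-C1, at the expense of two multiple bonds: C3-N2 drops to a single bond, and C7-C1, a triple bond in the alkyne, is a double bond in the product. As drawn, from left to right, this step is a 1,3-dipolar cycloaddition of an azomethine imine to an alkyne. Take the structures one at a time. In `CCC(=O)[N-:8][N+:2](C)=[CH2:3]`, the three atoms N8, N2 and C3 form an open chain. N2 carries the formal positive charge and a methyl group, and C3 is a methylene end. N8 carries the formal negative charge and a propanoyl group. In `C[C:7]#[C:1]CO`, the triple bond stands inside the chain: C7 bears a methyl group and C1 a hydroxymethyl group. The product, `CCC(=O)[N:8]1[N:2](C)[CH2:3][C:7](C)=[C:1]1CO`, has a new five-membered ring of N8, N2, C3, C7 and C1, and it carries no formal charges. C1 now bears N8 beside its hydroxymethyl group, and C7 bears C3 beside its methyl group.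

Electronic energies in the gas phase, barriers from the separated molecules; both levels on geometries from B3LYP-D3(BJ)/def2-SVP. This step's barrier reads 5.4 kcal/mol at B3LYP-D3(BJ)/def2-SVP and 10.1 kcal/mol at B3LYP-D3(BJ)/def2-TZVP, a move by +4.7 kcal/mol. Its class, 54 steps computed alike, has a median of +3.3 kcal/mol for that change, with eight of ten from +2.9 kcal/mol to +4.3 kcal/mol: this step lies over the upper end of that span. What carries over to a next step computed alike is the barrier at B3LYP-D3(BJ)/def2-SVP plus the class's median, with an allowance of 1.0 kcal/mol, as an estimate of the barrier at B3LYP-D3(BJ)/def2-TZVP: eight of ten or more of the counted steps lay inside. If nothing is added, this step's barrier at B3LYP-D3(BJ)/def2-SVP is 4.7 kcal/mol off the one at B3LYP-D3(BJ)/def2-TZVP; adding the median gives 8.7 kcal/mol and leaves 1.4 kcal/mol: outside the allowance. None of the 54 steps counted is this step.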